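What has to be made and broken to get from one side to the other in `O=Cc1ccc([C:6]#[N+:3][S-:5])cc1.[CH:8]#[CH:2]>>O=Cc1ccc(-[c:6]2[n:3][s:5][cH:2][cH:8]2)cc1`?

Two bonds have to be made, C6-C8 and S5-C2, and what goes is one of the three bonds drawn in C6-N3 and one of the three drawn in C8-C2, each of these a double bond of the ring on the product side. The step drawn here, read from left to right, is a 1,3-dipolar cycloaddition of a nitrile sulfide to an alkyne.

Let us take the molecules one at a time. One reactant is a benzene ring with two groups para to each other: an aldehyde group and the nitrile sulfide unit. In that unit C6 is bonded to the benzene ring and carries no hydrogen. N3 stands between C6 and S5 and bears a formal positive charge, while S5, at the end of the chain, bears a formal negative charge. The partner is acetylene: C8 and C2, with one hydrogen on each.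

The product side is a single molecule with no formal charges, a five-membered ring with sulfur and nitrogen as neighbours, attached through one of its carbons to the benzene ring that bears the aldehyde group. C6-C8 joins the carbon bearing the benzene ring to a carbon bearing hydrogen, and S5-C2 joins sulfur to the other carbon bearing hydrogen.

All energies are electronic energies in the gas phase; both levels are run on one set of geometries, from B3LYP-D3(BJ)/def2-SVP; by reaction energy is meant the difference between the separate, relaxed molecules of the two sides. This step's reaction energy reads -83.4 kcal/mol at B3LYP-D3(BJ)/def2-SVP and -90.0 kcal/mol at ωB97M-V/def2-TZVP: the reaction energy shifts by -6.6 kcal/mol. Among the 396 steps counted for this class, the same change of level shifts the reaction energy by -6.5 kcal/mol in the median, by -8.3 kcal/mol to -4.7 kcal/mol in eight of ten; this step, one of those counted, lies inside that span. Given a further step of the class, the estimate of the reaction energy at ωB97M-V/def2-TZVP is the value at B3LYP-D3(BJ)/def2-SVP less 6.5 kcal/mol, allowing 1.8 kcal/mol (how far that span reaches from its median); the margin tells how well the one level can stand in for the other in this class, not how accurate either is. Applied to this step, the rule turns -83.4 kcal/mol into -89.9 kcal/mol (less 6.5 kcal/mol); the calculation at ωB97M-V/def2-TZVP has -90.0 kcal/mol; the difference, 0.1 kcal/mol, is inside the margin.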